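`C[C@@:3]1([CH:8]=O)[CH:7]=[CH:4][CH:9]=[C:5]1c1ccoc1`

In the reactant the five-membered ring holds one saturated carbon, C3, which carries the methyl group and the formyl carbon C8, while its ring neighbour C5 is doubly bonded and carries the furyl group. The step as drawn is `C[C@@:3]1([CH:8]=O)[CH:7]=[CH:4][CH:9]=[C:5]1c1ccoc1>>C[C:3]1=[CH:7][CH:4]=[CH:9][C@:5]1(c1ccoc1)[CH:8]=O`. The step drawn here, read from left to right, is a [1,5]-sigmatropic shift of an acyl group around a cyclopentadiene ring. The bond C8-C5 forms and C8-C3 breaks. C3-C7 rises to a double bond and C9-C4 rises to a double bond, while C5-C9 drops to a single bond and C4-C7 drops to a single bond. C5 thus ends up saturated, with the furyl group and the formyl group on it, and C3 keeps only the methyl group.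

The forecaster pictured C8 bound to C3 and C5 at once in a bridged arrangement. The forecaster reasoned that the carbonyl carbon could take up electron density from the ring through its empty orbital, and that this would ease the barrier. The forecaster argued that the furyl group would lose its conjugation with the ring, which would leave the product somewhat higher in energy and raise the barrier a little. The bridged geometry should be close to symmetric, so the transition state should lie near the middle of the path. The forecaster expected a single stage with one transition state, and it expected the breaking and the forming bond to change together.

Barriers are counted from the minimum at the reactant end of the path; unless something else is named they are given in electronic energy, in the gas phase, at B3LYP-D3(BJ)/def2-SVP. Likewise, by bond order is meant the Wiberg bond order in the IAO basis. Start with C8 and its two partners C3 and C5: at 1% of the stretch of the path in which the bonds change the electronic energy at B3LYP-D3(BJ)/def2-SVP in the gas phase is 3.0 kcal/mol above the minimum at the reactant end of the path, with C8-C5 at 2.27 Å (bond order 0.08), C8-C3 at 1.57 Å (0.87). Where does the transition state lie? The transition state lies at 49% of the stretch of the path in which the bonds change. The bonds to watch there are again C8-C5 and C8-C3: at 49% of the stretch of the path in which the bonds change the electronic energy at B3LYP-D3(BJ)/def2-SVP in the gas phase is 17.0 kcal/mol above the minimum at the reactant end of the path, with C8-C5 at 1.89 Å (bond order 0.43), C8-C3 at 1.93 Å (0.40). The point at 49% of that stretch is not the path's end: its energy stands 12.5 kcal/mol above the minimum at the product end of the path. The step carries a reaction energy of 4.5 kcal/mol in electronic energy between the minima at the two ends of the path at B3LYP-D3(BJ)/def2-SVP in the gas phase.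

How high is the climb? The calculation gives a barrier of 16.8 kcal/mol in electronic energy above the minimum at the reactant end of the path at ωB97M-V/def2-TZVP//B3LYP-D3(BJ)/def2-SVP in the gas phase and a barrier of 17.0 kcal/mol in electronic energy above the minimum at the reactant end of the path at B3LYP-D3(BJ)/def2-SVP in the gas phase. The blind forecast of 26.0 kcal/mol for the barrier in electronic energy above the minimum at the reactant end of the path at B3LYP-D3(BJ)/def2-SVP in the gas phase lies 9.0 kcal/mol over the calculated value. As for the place of the transition state on the way, the blind forecast that the transition state would be central holds: the two forming and breaking bonds have made 53% of their change in bond order at the transition state, on average: by that measure (under 40% early, over 60% late) it is central; where it lies on the way, in per cent of the stretch, is another measure. Then the sequence of the two bond changes at C8: the blind forecast that the two bonds would change together along the path is left without a verdict here. The forecast that the path would run in one stage holds: along the path the bonds change in one stage.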